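What are the barrier, the lengths of the two forming bonds at the transition state and the position of that transition state on the path for the step `CCOC(=O)[C:5]#[N+:3][O-:8].CC[C:7]#[C:2]C>>CCOC(=O)[c:5]1[n:3][o:8][c:2](C)[c:7]1CC`?

On seeing the structures, the forecaster reasoned that no bond would break outright, so that the step should run strongly downhill. The step drawn here, read from left to right, is a 1,3-dipolar cycloaddition of a nitrile oxide to an alkyne. Partner A is `CCOC(=O)[C:5]#[N+:3][O-:8]`, which bears N3, C5 and O8, and partner B is `C[C:2]#[C:7]CC`, which bears C2 and C7. C5 carries the ester group, C7 carries an ethyl group and C2 carries a methyl group. Two bonds form, C5-C7 and O8-C2, and they close a five-membered ring that also holds N3.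

The forecaster reasoned that the ester group on C5 would withdraw electron density and lower the empty orbital of partner A. It expected the two alkyl groups on partner B to raise its filled orbital. The forecaster judged the interaction of these two orbitals to be reasonably good. It expected the loss of translational and rotational freedom to add an entropic penalty to the free-energy barrier. The forecaster reasoned that C5 would be the more electrophilic end of the dipole and C7 a nucleophilic alkyne carbon. It expected C5-C7 to be the further advanced of the two new bonds. The forecaster thought O8 would be a poorer partner and C2 less activated, so it expected O8-C2 to stay the longer contact. Both contacts should stay far from their final lengths, and partner B should be only slightly bent, so the forecaster concluded that the transition state would be early.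

For the calculated answer, energies are given in free energy (low modes after Grimme, 1 atm) at M06-2X/def2-TZVP//B3LYP-D3(BJ)/def2-SVP in the gas phase, unless something else is named, and a barrier is counted from the separated molecules. Between the two ends of the step the calculation has a reaction energy in free energy (low modes after Grimme, 1 atm) between the separate, relaxed molecules of the two sides at M06-2X/def2-TZVP//B3LYP-D3(BJ)/def2-SVP in the gas phase that comes to -63.9 kcal/mol. The frontier orbitals enter with the HOMO of partner B at -6.7 eV at B3LYP-D3(BJ)/def2-SVP and the LUMO of partner A at -1.8 eV at B3LYP-D3(BJ)/def2-SVP. The gap from the HOMO of partner B to the LUMO of partner A at B3LYP-D3(BJ)/def2-SVP, 4.9 eV, is smaller than the gap from the HOMO of partner A to the LUMO of partner B at B3LYP-D3(BJ)/def2-SVP, 8.9 eV. Reaching the saddle point costs each partner a distortion: the electronic distortion energy of partner B at B3LYP-D3(BJ)/def2-SVP in the gas phase, 7.5 kcal/mol, is smaller than that of partner A, 17.8 kcal/mol. Against that cost stands an electronic interaction energy of -15.0 kcal/mol between the two distorted partners at the transition state at B3LYP-D3(BJ)/def2-SVP in the gas phase. On the electronic surface the calculation has a barrier of 10.2 kcal/mol in electronic energy above the separated molecules at B3LYP-D3(BJ)/def2-SVP in the gas phase. On the geometries optimised at B3LYP-D3(BJ)/def2-SVP, the saddle point's and those of the minima on both sides, the barrier in free energy (low modes after Grimme, 1 atm) above the separated molecules in the gas phase comes to 24.4 kcal/mol at B3LYP-D3(BJ)/def2-SVP, 29.7 kcal/mol at M06-2X/6-311+G(d,p), 27.5 kcal/mol at PBE0-D3(BJ)/def2-TZVP, 28.7 kcal/mol at ωB97X-D/def2-SVP and 31.8 kcal/mol at M06-2X/def2-TZVP. The blind forecast of 25.0 kcal/mol for the barrier in free energy (low modes after Grimme, 1 atm) above the separated molecules at M06-2X/def2-TZVP//B3LYP-D3(BJ)/def2-SVP in the gas phase was 6.8 kcal/mol too low.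

Now the geometry of the saddle point. The optimised structure has C5-C7 at 2.27 Å at the transition state: the forecast of 2.20 Å for C5-C7 was 0.07 Å too short, which counts as a hit. The carbon-oxygen contact comes with O8-C2 at 2.43 Å, and the forecast of 2.45 Å for O8-C2 was 0.02 Å too long, which counts as a hit. In the finished ring the calculation has C5-C7 at 1.44 Å at the product end of the path and O8-C2 at 1.36 Å.

For the position of the saddle point on the path, the charges are IAO charges and the bond orders are of Wiberg's kind, in the IAO basis, at B3LYP-D3(BJ)/def2-SVP. The two new bonds show a bond order of 0.25 for C5-C7 at the transition state and a bond order of 0.16 for O8-C2. Next come a bond order of 1.48 for N3-O8, a bond order of 2.06 for C5-N3 and a bond order of 2.54 for C7-C2. C5-C7 stands at 21% of its change in bond order, and O8-C2 stands at 14% of its change in bond order. On average the two forming bonds stand at 18% of their change in bond order, and the blind forecast that the transition state would be early holds: the saddle point is early.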